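A: Here is the step as drawn: `C[C@H:9]1[CH:3]=[C:7](c2cc(F)cc(F)c2)[CH2:8][C:5](=O)[O:1]1>>C/[CH:9]=[CH:3]\[C:7](c1cc(F)cc(F)c1)=[CH2:8].O=[C:5]=[O:1]`. Two bonds break, C8-C5 and C9-O1. C8-C7 rises to a double bond, C3-C9 rises to a double bond, O1-C5 rises to a double bond, and C7-C3 drops to a single bond.

B: So the ring of the reactant opens at two places, and carbon dioxide leaves with C5 and O1. The difluorophenyl group stays on C7 and the methyl group stays on C9, both now in the diene.

A: The step drawn here, read from left to right, is a retro-hetero-Diels-Alder loss of carbon dioxide from a 3,6-dihydro-2-pyranone to a diene.

B: What is open, then? How high is the saddle point of this step? Is that height one number, or does it depend on the kind of energy? And from where is it counted?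

A: Take the plain convention first. Barriers are counted from the reactant at its lowest located minimum; unless something else is named they are given in electronic energy, in the gas phase, at ωB97M-V/def2-TZVP//B3LYP-D3(BJ)/def2-SVP. For this step the calculation gives a 49.5 kcal/mol barrier in electronic energy above the reactant at its lowest located minimum at ωB97M-V/def2-TZVP//B3LYP-D3(BJ)/def2-SVP in the gas phase.

B: Now go through the kinds of energy one at a time. Zero-point energy?

A: Going from electronic energy to electronic energy with zero-point energy at B3LYP-D3(BJ)/def2-SVP in the gas phase lowers the barrier, counted from the reactant at its lowest located minimum, by 2.6 kcal/mol. The step then stands at a 46.9 kcal/mol barrier in electronic energy with zero-point energy above the reactant at its lowest located minimum at ωB97M-V/def2-TZVP//B3LYP-D3(BJ)/def2-SVP in the gas phase.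

B: Enthalpy?

A: Here the step comes out with a 47.2 kcal/mol barrier in enthalpy above the reactant at its lowest located minimum at ωB97M-V/def2-TZVP//B3LYP-D3(BJ)/def2-SVP in the gas phase.

B: And free energy? Say what it is, please.

A: The free energy of activation is the difference in free energy between the transition state and the reactant, the quantity that enters the rate constant in transition state theory. Ours comes to a 47.0 kcal/mol barrier in free energy (harmonic, 1 atm) above the reactant at its lowest located minimum at ωB97M-V/def2-TZVP//B3LYP-D3(BJ)/def2-SVP in the gas phase. Going from electronic energy to free energy (harmonic, 1 atm) at B3LYP-D3(BJ)/def2-SVP in the gas phase lowers the barrier, counted from the reactant at its lowest located minimum, by 2.5 kcal/mol.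

B: What does the treatment of the low modes do to that?

A: Treating them differently brings a 46.9 kcal/mol barrier in free energy (low modes after Grimme, 1 atm) above the reactant at its lowest located minimum at ωB97M-V/def2-TZVP//B3LYP-D3(BJ)/def2-SVP in the gas phase.

B: And the standard state?

A: Changing it brings a 47.0 kcal/mol barrier in free energy (harmonic, 1 M) above the reactant at its lowest located minimum at ωB97M-V/def2-TZVP//B3LYP-D3(BJ)/def2-SVP in the gas phase. With the low modes treated, the step stands at a 46.9 kcal/mol barrier in free energy (low modes after Grimme, 1 M) above the reactant at its lowest located minimum at ωB97M-V/def2-TZVP//B3LYP-D3(BJ)/def2-SVP in the gas phase.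

B: That leaves the zero of the count. One molecule goes in here, so the count starts from that molecule. Which minimum of it do we take?

A: Every barrier up to here starts from the zero named at the outset. The path also ends on the reactant side in a minimum, and that is a starting point of its own.

B: What does a count from there give, back in electronic energy?

A: The climb from that end comes to a 49.5 kcal/mol barrier in electronic energy above the minimum at the reactant end of the path at ωB97M-V/def2-TZVP//B3LYP-D3(BJ)/def2-SVP in the gas phase.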